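`C=C/[CH:2]=[N+:7](\C)[CH2-:6].CO[CH:1]=[CH2:5]>>C=C[C@@H:2]1[N:7](C)[CH2:6][C@H:1](OC)[CH2:5]1`

`C[N+:7](=[CH2:2])[CH2-:6].CO[CH:1]=[CH2:5]>>CO[C@H:1]1[CH2:6][N:7](C)[CH2:2][CH2:5]1`

As drawn, from left to right, either reaction is a 1,3-dipolar cycloaddition of an azomethine ylide to an alkene.

The single change between the two structures is the group on C2: the vinyl member carries a vinyl group on that carbon, and the hydrogen member carries a hydrogen atom there. In each member the dipole is a chain of three atoms, C2, N7 and C6. C2 is joined to N7 by a double bond, N7 bears a methyl group and the formal positive charge, and C6 is a methylene end with the formal negative charge. The partner in both members is methyl vinyl ether, whose double bond C5-C1 has a methylene end at C5 and the methoxy group on C1. Two new bonds form, C2-C5 and C6-C1, and no bond breaks as drawn. C2-N7 drops to a single bond, and C5-C1 drops to a single bond. The changed group stands directly on C2, an atom of the new bond C2-C5. Each product is a neutral ring of five atoms, N7, C2, C5, C1 and C6, with the methyl group on N7 and the methoxy group on C1. In the product of the vinyl member, the vinyl group remains on C2 with its double bond outside the ring; in the product of the hydrogen member, C2 is a ring methylene.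

Which barrier is the lower is said only for gaps over 1.0 kcal/mol; both members' barriers are counted from the separated molecules; each structure is the one optimised at B3LYP-D3(BJ)/def2-SVP, whatever the level of its energy; every barrier below is an electronic energy in the gas phase. At M06-2X/def2-TZVP the barrier is 4.9 kcal/mol for the vinyl member and 2.9 kcal/mol for the hydrogen member: the two lie 2.0 kcal/mol apart, and the hydrogen member has the lower barrier. The vinyl member's barrier stands at 3.9 kcal/mol and the hydrogen member's at 2.8 kcal/mol at ωB97M-V/def2-TZVP: the hydrogen member has the lower barrier, by 1.1 kcal/mol. The change from M06-2X/def2-TZVP to ωB97M-V/def2-TZVP moves the vinyl member's barrier by -1.0 kcal/mol and the hydrogen member's by -0.1 kcal/mol: the gap (the hydrogen member's barrier less the vinyl member's) goes from -2.0 kcal/mol to -1.1 kcal/mol and so moves by 0.9 kcal/mol. Over 128 counted pairs, made of 141 reactions of this class, the same change of level moves a barrier by 0.2 kcal/mol in the median and a pair's gap by 0.2 kcal/mol, sizes without sign; eight of ten gaps move by 0.4 kcal/mol or less; where the gap is called at M06-2X/def2-TZVP, in 89 pairs, the order holds at ωB97M-V/def2-TZVP in 85, turns in none and is too close to call in 4; this pair is among those counted. Should a further pair of this class come up, the gap at M06-2X/def2-TZVP carries over to ωB97M-V/def2-TZVP as it is, within 0.4 kcal/mol in eight cases of ten; a barrier's own median move, 0.2 kcal/mol, does not exceed a gap's 0.2 kcal/mol; what is counted is what the change of level does to a pair's gap, not the error of either level. This pair's gap moves by 0.9 kcal/mol, beyond the allowance of 0.4 kcal/mol; and the order stands: the lower barrier is the hydrogen member's at M06-2X/def2-TZVP and at ωB97M-V/def2-TZVP.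

How often such an estimate holds was counted on some computed cases of the class; for further cases it may hold less often.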